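`C[Si:6](C)(C)[N:1]1C[C@H](C=O)[C:8]1=[O:9]`

Si6-O9 has to be made and Si6-N1 has to be broken in the step drawn here: `C[Si:6](C)(C)[N:1]1C[C@H](C=O)[C:8]1=[O:9]>>C[Si:6](C)(C)[O:9][C:8]1=[N:1]C[C@@H]1C=O`. As drawn, from left to right, this step is a 1,3-shift of a silyl group from nitrogen to oxygen. Left side first. It is a four-membered lactam, and going round the ring the atoms are N1, a methylene carbon, a methine carbon and the carbonyl carbon C8. The methine carbon carries an aldehyde group and is the ring neighbour of C8. N1 is the lactam nitrogen, with three neighbours: C8, the ring methylene and Si6. Si6 is the silicon of a trimethylsilyl group, so it bears three methyl groups beside its bond to N1. O9 is the carbonyl oxygen, double-bonded to C8 and bonded to nothing else. Right side now. The product is a silyl imidate whose four-membered ring holds a carbon-nitrogen double bond. N1-C8 rises to a double bond, and C8-O9 drops to a single bond. N1 now has two neighbours, C8 and the ring methylene, and carries no group outside the ring. C8 is bonded to N1, O9 and the methine carbon. O9 is the bridge between C8 and Si6. The energies are electronic, in the gas phase; by reaction energy is meant the difference between the reactant and the product, each at its lowest located minimum; the two levels differ in how the energy is computed, not in the structures: the geometries are those of B3LYP-D3(BJ)/def2-SVP. For this step the calculation gives a reaction energy of 13.8 kcal/mol at B3LYP-D3(BJ)/def2-SVP and of 11.9 kcal/mol at B3LYP-D3(BJ)/def2-TZVP: the reaction energy shifts by -1.9 kcal/mol. Within the class, over 198 counted steps, the median shift is -1.7 kcal/mol and eight of ten fall between -2.3 kcal/mol and -1.5 kcal/mol; this step is among those counted and lies inside that span. Given a further step of the class, the class's rule gives that step's reaction energy at B3LYP-D3(BJ)/def2-TZVP as the one at B3LYP-D3(BJ)/def2-SVP less 1.7 kcal/mol, usually to within 0.6 kcal/mol (how far that span reaches from its median); that margin is on the change of level alone. For this step the rule yields 13.8 kcal/mol less 1.7 kcal/mol, that is 12.1 kcal/mol, where B3LYP-D3(BJ)/def2-TZVP gives 11.9 kcal/mol, a gap of 0.2 kcal/mol, inside the margin.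

How often such an estimate holds was counted on some computed cases of the class; for further cases it may hold less often.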